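Which of the two new bonds stands closer to completion at the saddle point, the one to sulfur or the one to carbon? The step is drawn as `N#C/[CH:5]=[CH:3]/[CH:4]=[CH2:7].c1coc([C:9](c2ccco2)=[S:6])c1>>N#C[C@H:5]1[CH:3]=[CH:4][CH2:7][S:6][C:9]1(c1ccco1)c1ccco1`. The step drawn here, read from left to right, is a hetero-Diels-Alder reaction of a diene with a thiocarbonyl compound. Partner A is `[CH2:7]=[CH:4]/[CH:3]=[CH:5]/C#N`, which bears C3, C4, C5 and C7, and partner B is `[S:6]=[C:9](c1ccco1)c1ccco1`, which bears S6 and C9. C5 carries the cyano group, C7 is the methylene end of the diene, and C9 carries two furan rings beside the sulfur atom S6. Two bonds form, C5-C9 and C7-S6. The cyano-bearing end of partner A thus meets the carbon of the thiocarbonyl group, and its methylene end meets sulfur. The product holds a six-membered ring containing sulfur. C3-C4 rises to a double bond, while C5-C3, C4-C7 and C9-S6 drop to single bonds.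

How far has each forming bond come at the transition state, and where does that point lie between the two ends of the path? By bond order is meant the Wiberg bond order in the IAO basis, by charge the IAO charge, at B3LYP-D3(BJ)/def2-SVP. The optimised structure has 2.51 Å for C5-C9 and 1.98 Å for C7-S6 at the transition state. The ring closes with a C5-C9 distance of 1.57 Å at the product end of the path and a C7-S6 distance of 1.83 Å. In terms of bond order, C5-C9 has covered 24% of the way to its product bond order at the transition state, and C7-S6 has covered 80% of the way to its product bond order. At the transition state, C5-C9 is less advanced than C7-S6: the bond order of C5-C9 at the transition state, 0.23, is smaller than that of C7-S6, 0.81. Among the drawn double bonds and the bond between them, the saddle point has C3-C4 with a bond order of 1.53 at the transition state and C9-S6 with a bond order of 1.15. On average the two forming bonds stand at 52% of their change in bond order, and the transition state is central.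

Which partner gives electrons as the new bonds take shape? Partner B has given up 0.14 e of charge at the transition state, and partner A has taken up 0.14 e of charge at the transition state. The sulfur atom appears as S6 with a charge of -0.17 e at the reactant end of the path and as S6 with a charge of 0.09 e at the transition state.

The energies come next. The level is ωB97M-V/def2-TZVP//B3LYP-D3(BJ)/def2-SVP in the gas phase, the energies are given in enthalpy and a barrier is counted from the separated molecules, unless something else is named. Which pairing of frontier orbitals has the narrower gap? The gap from the HOMO of partner A to the LUMO of partner B at B3LYP-D3(BJ)/def2-SVP, 4.4 eV, is larger than the gap from the HOMO of partner B to the LUMO of partner A at B3LYP-D3(BJ)/def2-SVP, 3.5 eV. What does it cost to bend each partner into shape? The electronic distortion energy of partner A at B3LYP-D3(BJ)/def2-SVP in the gas phase, 34.0 kcal/mol, is larger than that of partner B, 6.8 kcal/mol. Against this cost stands an electronic interaction energy of -37.4 kcal/mol between the two distorted partners at the transition state at B3LYP-D3(BJ)/def2-SVP in the gas phase. The 34.0 kcal/mol of electronic energy to distort partner A, the 6.8 kcal/mol of electronic energy to distort partner B and the electronic interaction energy of -37.4 kcal/mol between them add up to the barrier of 3.4 kcal/mol in electronic energy above the separated molecules at B3LYP-D3(BJ)/def2-SVP in the gas phase. How high is the barrier in enthalpy? The calculation gives a 9.5 kcal/mol barrier at ωB97M-V/def2-TZVP//B3LYP-D3(BJ)/def2-SVP in the gas phase, in enthalpy, above the separated molecules. The step ends with a reaction energy of -28.1 kcal/mol at ωB97M-V/def2-TZVP//B3LYP-D3(BJ)/def2-SVP in the gas phase, in enthalpy, between the separate, relaxed molecules of the two sides.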